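Two bonds have to be made and one broken in this reaction, written with its atom labels: `c1csc(c1[CH:1]=[O:3])-c1ccccc1.[C:4]1(=[CH:7]CCCC1)[N:2]1[C@H]([C:9]([OH:8])=O)CCC1>>[N+:2]1(/CCC[C@H]1[C:9]([O-:8])=O)=[C:4]1/CCCC[C@@H:7]1[C@@H:1](c1c(-c2ccccc2)scc1)[OH:3]`. C1-C7 is a new bond between the aldehyde carbon and the ring carbon of the enamine. O3-H8 forms at the aldehyde oxygen, and H8-O8 breaks in the carboxylic acid group. Can you read the rest off the drawing? C4-C7 drops to a single bond, N2-C4 becomes double, and O3-C1 drops to a single bond, so the product carries a positive formal charge on N2 and a negative one on O8. What happens here is an addition of a proline enamine to an aldehyde.

Now, how high is the barrier of this step? Is that one number, or does it change with what you count and from where you count it? Before any energy, a word on the convention: gas-phase electronic energy is meant, measured from the isolated molecules, except where stated. The source of both energies and geometries is a neural network potential named OrbMol v2. What, then, is the barrier? This step has a barrier that comes to 4.2 kcal/mol in electronic energy above the separate molecules. One initial conformer lies behind the barrier.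

Next, go from the bare electronic energy to free energy. What does that do to the count? The barrier from the separate molecules grows by 17.2 kcal/mol once free energy (298 K and 1 atm, low modes treated after Grimme) takes the place of electronic energy. You then have a barrier that comes to 21.4 kcal/mol in free energy above the separate molecules. The low modes need a word. Low modes after Grimme means this: each vibration's entropy lies between that of a harmonic oscillator and that of a free rotor, and the softer the vibration, the closer to the rotor, while zero-point energy and enthalpy stay harmonic.

From where is the barrier counted? For two partners you have two choices, the separated molecules and the pair they form. How far apart do those two zeros lie? Counting from the complex of both partners instead of the isolated molecules adds 11.6 kcal/mol to the electronic barrier. Here this step has a barrier that comes to 15.8 kcal/mol in electronic energy above the complex of the two partners. Turn to free energy once more: this step has a barrier that comes to 16.8 kcal/mol in free energy above the two partners' complex.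

Where does the step go? The step has a reaction energy of -5.7 kcal/mol in electronic energy between the minima at either end (a count that starts at the reactant complex). The potential was trained to match ωB97M-V in def2-TZVPD. To match DFT on steps of this kind, the energy of the saddle point was lowered by three tenths of a kcal/mol. The electronic energies hold no zero-point energy, while a hydrogen moves in this step.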